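`N#CC[N:4]=[N+:6]=[N-:1].Br[C:5]#[CH:3]`

Look with me at the ring of five atoms in which everything happens: N4, N6 and N1 from one molecule, C3 and C5 from the other. The three nitrogens are the azide end of `N#CC[N:4]=[N+:6]=[N-:1]`. N4 carries the methylene group that leads on to the cyano group, N6 is the middle nitrogen with the formal positive charge, and N1 is the terminal nitrogen with the formal negative charge. The two carbons are the triple bond of `Br[C:5]#[CH:3]`. C5 bears the bromine and C3 bears the hydrogen.

What has to happen for these two molecules to become `N#CC[n:4]1[n:6][n:1][cH:3][c:5]1Br`? Read it off the drawings. N4-C5 forms and N1-C3 forms, and with those two new bonds the five-membered ring of the product is there. Which carbon ends up where? The brominated carbon C5 is joined to the substituted nitrogen N4, and C3 with its hydrogen is joined to N1. The formal charges on N6 and N1 are gone in the product.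

That leaves you with questions which the drawings do not settle. Where on the way from reactants to product does the transition state lie? How high is it? And do the two new bonds come one after the other or side by side?

Two conventions, and then we walk. On bond orders, bond orders are Wiberg bond orders in the IAO basis. On energies, the level is B3LYP-D3(BJ)/def2-SVP in the gas phase and the energies are given in electronic energy, unless something else is named; a barrier is counted from the complex of the two partners.

Start near the reactant end and keep your eye on the two gaps between the partners, nitrogen to carbon on each side. 3% into the stretch of the path in which the bonds change, the electronic energy at B3LYP-D3(BJ)/def2-SVP in the gas phase stands at 11.7 kcal/mol above the complex of the two partners; N4-C5 is 2.47 Å long (bond order 0.08), N1-C3 is 2.50 Å long (0.08).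

Now, where is the top? According to the calculation, the transition state lies at 28% of the stretch of the path in which the bonds change. How far have the two gaps come there, one against the other? In the optimised saddle point, N4-C5 and N1-C3 are about equally far along at the transition state. And the height? The path itself has a barrier of 17.5 kcal/mol in electronic energy above the complex of the two partners at B3LYP-D3(BJ)/def2-SVP in the gas phase. A single-point energy on the same geometry gives a barrier of 21.9 kcal/mol in electronic energy above the complex of the two partners at ωB97M-V/def2-TZVP//B3LYP-D3(BJ)/def2-SVP in the gas phase.

Walk on past the top and look again at the same two distances and their bond orders, and at the energy beside them. 48% into the stretch of the path in which the bonds change, the electronic energy at B3LYP-D3(BJ)/def2-SVP in the gas phase stands at 10.1 kcal/mol above the complex of the two partners; N4-C5 is 1.99 Å long (bond order 0.52), N1-C3 is 1.98 Å long (0.58).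

You still have the question of sequence open. Is there a point at which one bond is made while the other is still waiting? Put the two side by side over the whole stretch, and the computed bond orders say that along the path N4-C5 and N1-C3 change together.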